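What do the two sides of the step `C[C:3](C)=[S+:2][O-:9].O=C/[CH:8]=[CH:1]/C(F)(F)F>>C[C:3]1(C)[S:2][O:9][C@H:1](C(F)(F)F)[C@H:8]1C=O` hold, and which bonds separate them?

The ring of atoms in which the bonds change has five members: C3, S2 and O9 come from `C[C:3](C)=[S+:2][O-:9]`, C8 and C1 from `O=C/[CH:8]=[CH:1]/C(F)(F)F`. As drawn, from left to right, this step is a 1,3-dipolar cycloaddition of a sulfine (a thiocarbonyl oxide) to an alkene. In the sulfine, C3 is doubly bonded to S2 and bears two methyl groups; S2 carries a formal positive charge, and O9, singly bonded to S2, carries a formal negative charge. The alkene has its double bond between C8 and C1, drawn trans: C8 bears a formyl group and one hydrogen, and C1 bears a trifluoromethyl group and one hydrogen. The product side holds one neutral molecule, `C[C:3]1(C)[S:2][O:9][C@H:1](C(F)(F)F)[C@H:8]1C=O`, a saturated five-membered ring in which sulfur and oxygen are neighbours. Two bonds form: C3-C8 joins the carbon end of the sulfine to the alkene carbon with the formyl group, and O9-C1 joins the oxygen end to the alkene carbon with the trifluoromethyl group. No bond breaks outright: C3-S2 drops to a single bond, and C8-C1 drops to a single bond. The formal charges on S2 and O9 are gone. C1 and C8 are stereocentres in the product, each drawn with a defined configuration.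

In this class two molecules become one; both reaction energies are taken between the separate, relaxed molecules of the two sides, the reactant side's energy being taken off the product side's; everything here is at B3LYP-D3(BJ)/def2-SVP in the gas phase, the geometries and harmonic frequencies too; 298.15 K, every species an ideal gas at 1 atm. The correction of this step is +18.7 kcal/mol: its reaction energy is -37.1 kcal/mol in electronic energy and -18.4 kcal/mol in free energy. The entropy term alone comes to +15.6 kcal/mol: the product is one molecule where two moved and turned freely, and that motion is now vibration; the remaining +3.1 kcal/mol of the correction comes from zero-point energy and thermal enthalpy. Leaving the class aside and counting all 22,021 computed steps in which two molecules become one, none larger than 28 non-hydrogen atoms, the median of the corrections is +18.1 kcal/mol and four in five fall between +16.1 kcal/mol and +19.7 kcal/mol; without a class to go by, the estimate is the electronic reaction energy plus 18.1 kcal/mol, give or take 2.0 kcal/mol. That count is mostly of cycloadditions, though, and a whole class of any kind can lie outside its margin, often at about 15 kcal/mol. The 512 steps counted for this class have their median correction at +18.6 kcal/mol, and four in five of the corrections lie between +17.7 kcal/mol and +19.7 kcal/mol; the step told here stands inside that range. With the class known, add 18.6 kcal/mol to a further step's electronic reaction energy to get the one in free energy, with a margin of 1.1 kcal/mol (how far that range reaches from its median); such a margin covers the correction alone and says nothing of how accurate either reaction energy is. On this step the coarser rule gives -19.0 kcal/mol against -18.4 kcal/mol computed: 0.6 kcal/mol apart, inside the coarser rule's margin of 2.0 kcal/mol. By the class's rule the estimate is -37.1 kcal/mol plus 18.6 kcal/mol, or -18.5 kcal/mol: a gap of 0.1 kcal/mol to the computed -18.4 kcal/mol, inside that rule's margin of 1.1 kcal/mol; the nearer estimate is the class's. A basis as small as def2-SVP describes oxidised sulfur poorly. On the same geometries the more reliable ωB97M-V/def2-TZVP gives this step an electronic reaction energy of -30.2 kcal/mol.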